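`Clc1ccccc1[C:8]([CH:9]=[C:3]=[O:6])=[O:1].FC(F)(F)[CH:4]=[O:2]>>FC(F)(F)[C@H:4]1[O:1][C:8](c2ccccc2Cl)=[CH:9][C:3](=[O:6])[O:2]1`

`Br[C:8]([CH:9]=[C:3]=[O:6])=[O:1].FC(F)(F)[CH:4]=[O:2]>>FC(F)(F)[C@H:4]1[O:1][C:8](Br)=[CH:9][C:3](=[O:6])[O:2]1`

The pair shown is made of two reactions of a single class: from left to right as drawn, a [4+2] cycloaddition of an alpha-oxoketene with a carbonyl compound to a 1,3-dioxin-4-one each time.

One swap separates the two reactions: the group on C8 is a 2-chlorophenyl ring in the 2-chlorophenyl member and a bromine atom in the bromo member. Left-hand side, both members: two separate molecules. One is a chain in which C8 carries the changed group and a double bond to O1, and is joined to C9; C9 has a double bond to C3, and C3 has a double bond to O6. The other is the same aldehyde in both members, with a trifluoromethyl group on its carbonyl carbon C4 and a double bond from C4 to O2.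

Right-hand side, both members: a single molecule containing a six-membered ring. Going round that ring, the atoms are O1, C8, C9, C3, O2 and C4. Two bonds are new: O1-C4 forms and C3-O2 forms. O1-C8 drops to a single bond, C9-C3 drops to a single bond, and C4-O2 drops to a single bond. C8-C9 rises to a double bond.

Note for later: the changed group sits directly on C8 on each side, and C8 is an atom whose bonds change. On the left it is bonded to a carbonyl carbon, on the right to a ring carbon. In the 2-chlorophenyl member, the chlorine stands on the aryl carbon next to the one bonded to C8.

For both members the reaction energy is taken between the separate, relaxed molecules of the two sides, right-hand side less left-hand side; lower means more negative or less positive, and a lower member is named only where the two differ by more than 1.0 kcal/mol; the structures of reactants and products were optimised once, at B3LYP-D3(BJ)/def2-SVP, and both levels use them; neither the kind of energy nor the medium changes: each number is an electronic reaction energy in the gas phase.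

The reaction energies at B3LYP-D3(BJ)/def2-SVP are -36.4 kcal/mol (the 2-chlorophenyl member) and -22.2 kcal/mol (the bromo member): the 2-chlorophenyl member is lower in reaction energy by 14.2 kcal/mol.

At B3LYP-D3(BJ)/def2-TZVP the 2-chlorophenyl member shows a reaction energy of -27.5 kcal/mol, the bromo member one of -14.6 kcal/mol, so that the 2-chlorophenyl member lies 12.9 kcal/mol lower.

Subtracting the 2-chlorophenyl member's reaction energy from the bromo member's gives the energy of a formal exchange: the bromo member's reaction forwards, the 2-chlorophenyl member's backwards.

The step from B3LYP-D3(BJ)/def2-SVP to B3LYP-D3(BJ)/def2-TZVP changes the reaction energy of the 2-chlorophenyl member by +8.9 kcal/mol and that of the bromo member by +7.6 kcal/mol; the difference was +14.2 kcal/mol and becomes +12.9 kcal/mol: a change of 1.3 kcal/mol.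

From 468 reactions of this class 824 pairs were formed and counted: 0.5 kcal/mol is the median size of a difference's change, 7.5 kcal/mol that of a reaction energy's shift; in eight pairs out of ten the change is 1.0 kcal/mol or less; a lower member is named at B3LYP-D3(BJ)/def2-SVP in 551 pairs; at B3LYP-D3(BJ)/def2-TZVP that member stays lower in 502, gives way in none, and the call is too close in 49; that count includes this pair.

In the case of one more pair from this class, estimate the difference at B3LYP-D3(BJ)/def2-TZVP by the one at B3LYP-D3(BJ)/def2-SVP; eight times out of ten the two lie within 1.0 kcal/mol; the ranking is kept in 502 of 551 ranked pairs; one reaction energy alone shifts by 7.5 kcal/mol in the median, at least double the 0.5 kcal/mol of a difference; agreement between the two settings is counted; the accuracy of either level is a separate matter.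

Held against that rule, this pair's difference changes by 1.3 kcal/mol, outside the rule's 1.0 kcal/mol; at B3LYP-D3(BJ)/def2-SVP as at B3LYP-D3(BJ)/def2-TZVP, the lower reaction energy belongs to the 2-chlorophenyl member.

How often such an estimate holds was counted on some computed cases of the class; for further cases it may hold less often.

On the same geometries the more reliable ωB97M-V/def2-TZVP gives reaction energies of -33.0 kcal/mol for the 2-chlorophenyl member and -22.5 kcal/mol for the bromo member.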